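The bonds that have to be made in `Cl[C:2]([CH:3]=[CH2:4])=[CH2:9].Brc1ccc(C[CH:7]=[O:8])cc1>>Cl[C:2]1=[CH:3][CH2:4][C@H:7](Cc2ccc(Br)cc2)[O:8][CH2:9]1` are C4-C7 and C9-O8. As drawn, from left to right, this step is a hetero-Diels-Alder reaction of a diene with a heterodienophile. C4 and C9 are the two methylene ends of the four-carbon chain C4, C3, C2, C9, and chlorine stands on C2, an inner carbon of that chain. C7 is the aldehyde carbon of the second molecule and O8 is its oxygen; C7 also carries a methylene group that links it to a benzene ring with bromine at the opposite position. No atom pair comes apart outright, and neither molecule loses an atom. What has to give way is bond order: C7-O8 drops to a single bond, C4-C3 drops to a single bond, C2-C9 drops to a single bond, and C3-C2 rises to a double bond. Chlorine stays on C2, now a carbon of the new double bond. The product carries a six-membered ring of C2, C3, C4, C7, O8 and C9, with the oxygen between C7 and C9, and C7 is a stereocentre in the drawing.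

In the calculation the path crosses a saddle point at which the reacting atoms form a ring of six atoms, and its shape is exo. The saddle point and the minima on both sides were optimised at B3LYP-D3(BJ)/def2-SVP in the gas phase; each remaining level is a single point on those geometries. Three questions are open. How high is the barrier at the level of the geometries? What does each single point give for the barrier and for the reaction energy? How far, and in which direction, does each single-point barrier stand from the figure at the level of the geometries?

The level is B3LYP-D3(BJ)/def2-SVP in the gas phase, the energies are given in electronic energy and a barrier is counted from the separated molecules, unless something else is named. The calculation gives a barrier of 20.0 kcal/mol at B3LYP-D3(BJ)/def2-SVP in the gas phase, in electronic energy, above the separated molecules. The first single point brings a barrier of 18.2 kcal/mol at PBE0-D3(BJ)/def2-SVP//B3LYP-D3(BJ)/def2-SVP in the gas phase, in electronic energy, above the separated molecules. Next in line stands a barrier of 23.4 kcal/mol at ωB97X-D/def2-SVP//B3LYP-D3(BJ)/def2-SVP in the gas phase, in electronic energy, above the separated molecules. The last single point comes to a barrier of 21.7 kcal/mol at M06-2X/6-31G(d)//B3LYP-D3(BJ)/def2-SVP in the gas phase, in electronic energy, above the separated molecules.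

Now the reaction energies, for the two ends of the step. The level of the geometries yields a -29.3 kcal/mol reaction energy at B3LYP-D3(BJ)/def2-SVP in the gas phase, in electronic energy, between the separate, relaxed molecules of the two sides. The first single point brings a -37.8 kcal/mol reaction energy at PBE0-D3(BJ)/def2-SVP//B3LYP-D3(BJ)/def2-SVP in the gas phase, in electronic energy, between the separate, relaxed molecules of the two sides. The second comes to a -35.0 kcal/mol reaction energy at ωB97X-D/def2-SVP//B3LYP-D3(BJ)/def2-SVP in the gas phase, in electronic energy, between the separate, relaxed molecules of the two sides. The third yields a -35.8 kcal/mol reaction energy at M06-2X/6-31G(d)//B3LYP-D3(BJ)/def2-SVP in the gas phase, in electronic energy, between the separate, relaxed molecules of the two sides.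

What remains is the distance of each barrier from the figure at the level of the geometries, with the single points in their order once more. Set against B3LYP-D3(BJ)/def2-SVP, PBE0-D3(BJ)/def2-SVP//B3LYP-D3(BJ)/def2-SVP lowers the barrier, counted from the separated molecules, by 1.8 kcal/mol; both barriers are in electronic energy in the gas phase. The second single point comes next: set against B3LYP-D3(BJ)/def2-SVP, ωB97X-D/def2-SVP//B3LYP-D3(BJ)/def2-SVP raises the barrier, counted from the separated molecules, by 3.4 kcal/mol; both barriers are in electronic energy in the gas phase. For the last one, set against B3LYP-D3(BJ)/def2-SVP, M06-2X/6-31G(d)//B3LYP-D3(BJ)/def2-SVP raises the barrier, counted from the separated molecules, by 1.7 kcal/mol; both barriers are in electronic energy in the gas phase.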